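A methyl sulfonyl group and a fused ring sit beside the moving bond in both molecules, and those neighbours are where your question starts: which of the two bonds takes the greater effort to turn? To read a barrier from a drawing, ask which neighbours have to slip past each other as the two rings line up.

Here is case A, `c1(c[c:4]([c:10](-[n:2]2[c:3]3c(n[cH:6]2)ccc[cH:1]3)[cH:5]c1C)[S:12]([CH3:8])(=O)=[O:11])C(N=C(N)N)=O`, where N2-C10 joins a nitrogen of a five-membered ring to a carbon of a benzene ring. Here is case B, `[c:15]1(-[c:20]2[c:22]3c([nH][cH:18]2)c(=O)n(c(N2CCC[C@H](C2)N)[n:13]3)Cc2c(C#N)ccc(c2)F)[c:21](ccc[cH:14]1)S(C)(=O)=[O:16]`, where C15-C20 joins a carbon of a benzene ring to a carbon of a five-membered ring. Alike, then: each axis has the sulfonyl on its benzene side and a five-membered ring on its other side. Different: the axis starts from nitrogen in case A and from carbon in case B. The five-membered ring of case A is fused to benzene, with H1 on that benzene ring pointing toward the axis, while the five-membered ring of case B is fused to a six-membered ring with a carbonyl, and that ring places the bare nitrogen N13 there.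

Each shows the passage of two joined aromatic rings through one plane. Every figure below is computed. Behind both energies and geometries stands the neural network potential OrbMol v2.

Take the first drawing. Of the four atoms beside the axis of case A, C3 belongs to a fused ring, C6 bears a hydrogen, C4 bears a sulfonyl group and C5 bears a hydrogen. At the top C3 of case A faces C5 and C6 faces C4. The angle between the two ring planes of case A is about 55° at the outset, 2° at the top and about 55° at the finish. At the top, where C3 of case A meets C5, H1···H5 is down to 1.68 Å. On the edge where C6 of case A faces C4, the closest contact at the top is H6···O11 at 2.20 Å. C4-S12 of case A turns as well on the way; the torsion C10-C4-S12-C8 of case A is 165° at the top.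

The potential approximates ωB97M-V in def2-TZVPD. Now the energies. Gas-phase electronic energy is meant, counted from the starting form. The path passes through a saddle point 12.2 kcal/mol above the start for case A. One starting conformer of each molecule was followed. The end of case A lies at 0.2 kcal/mol against the start, which counts as level.

Turn to the second drawing. Around C15-C20 of case B, C21 bears a sulfonyl group, C14 bears a hydrogen, C22 belongs to a fused ring and C18 bears a hydrogen. At the top C21 of case B faces C18 and C14 faces C22. The angle between the two ring planes of case B goes from about 55° at the outset to 13° at the top and to about 50° at the finish. On the edge where C21 of case B faces C18, the closest contact at the top is O16···H18 at 2.14 Å. Where C14 of case B passes C22, the nearest approach is H14···N13 at 2.11 Å. C15-C20 of case B is 1.48 Å at all three points. Its energy profile has a climb of 6.9 kcal/mol to the saddle point for case B. The step of case B ends 5.5 kcal/mol above its start, and that leaves a return barrier of case B of 1.4 kcal/mol.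

One way over the top was located in each molecule, and others may exist. With that in mind, here is the answer to your question. Case A has the higher barrier, 5.3 kcal/mol above that of case B. Keep the whole drawing in view: the benzene ring of case A also carries a methyl group and a carbonyl guanidine chain, while case B also carries a piperidine ring with an amino group and a benzyl group with fluorine and cyano. The molecules differ in more than the groups next to the axis.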